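The forecaster in this case had the structures, the bonds that change, the level and the medium in front of it, and it saw no number of the calculation. The step in question is `CO[C:8]([CH:9]=[CH2:5])=[CH2:7].O=C1C=CC(=O)[CH:2]=[C:6]1Cl>>CO[C:8]1=[CH:9][CH2:5][C@H:2]2C(=O)C=CC(=O)[C@@:6]2(Cl)[CH2:7]1`. The step drawn here, read from left to right, is a Diels-Alder reaction. Partner A is `[CH2:5]=[CH:9][C:8](=[CH2:7])OC`, which bears C5, C7, C8 and C9, and partner B is `O=C1C=CC(=O)[C:6](Cl)=[CH:2]1`, which bears C2 and C6.

Much can be read off the drawing. C5 and C7 are the two ends of the four-carbon chain of partner A, and the methoxy group stands on C8, next to C7. In partner B, C2 and C6 are joined by a double bond of the six-membered ring. C6 carries the chlorine, and the same ring holds two carbonyl groups. Two bonds form, C5-C2 and C7-C6. C5-C9, C8-C7 and C2-C6 each drop to a single bond, and C9-C8 rises to a double bond. The product has a new six-membered ring, fused to the old one along C2-C6.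

The forecaster reasoned that the methoxy group would push electron density onto the neighbouring end C7. It judged that the two carbonyl groups and the chlorine would make C2-C6 a good electrophile. It reasoned that C6 would end up as a fully substituted centre, so that C7-C6 would have to form against resistance. It expected a markedly uneven transition state, with C5-C2 the shorter bond and C7-C6 noticeably longer. The forecaster reasoned that the pairing of the two partners should set the height of the barrier, and it guessed a figure for it. The forecaster argued that the same pairing should bring the transition state early.

The calculation locates a saddle point with a single imaginary frequency of 441i cm-1. For the bond closing onto C2, the optimised structure has C5-C2 measuring 2.22 Å at the transition state. The forecast of 2.20 Å for C5-C2 is 0.02 Å shorter than the calculated value and counts as a hit. At the chlorine-bearing carbon C6, the same structure has C7-C6 measuring 2.21 Å. The forecast of 2.42 Å for C7-C6 is 0.21 Å longer than the calculated value. The two bonds reach their final form in the product, with C5-C2 measuring 1.55 Å at the product end of the path and C7-C6 measuring 1.54 Å.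

The next question is how far these bonds have come at the saddle point. For this purpose, bond orders are Wiberg bond orders in the IAO basis, at B3LYP-D3(BJ)/def2-SVP. The two new bonds stand at a C5-C2 bond order of 0.36 at the transition state and a C7-C6 bond order of 0.38. Within the chain of partner A the calculation has a C5-C9 bond order of 1.51, a C9-C8 bond order of 1.31 and a C8-C7 bond order of 1.37. The ring of partner B contributes a C2-C6 bond order of 1.35. On average the two forming bonds stand at 37% of their change in bond order. The calculation assigns the structure a synchronicity of 0.99 at the transition state. The blind forecast that the transition state would be early holds: the saddle point is early. Along the path the bonds change in one stage.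

What remains is the energy of the step. For all of what comes now, energies are given in electronic energy at PBE0-D3(BJ)/def2-TZVP//B3LYP-D3(BJ)/def2-SVP in the gas phase and a barrier is counted from the separated molecules, unless something else is named. The transition state computed for this step is the exo one. The frontier orbitals of partner A are the HOMO of partner A at -6.0 eV at B3LYP-D3(BJ)/def2-SVP and the LUMO of partner A at -0.8 eV at B3LYP-D3(BJ)/def2-SVP. Those of partner B are the HOMO of partner B at -7.7 eV at B3LYP-D3(BJ)/def2-SVP and the LUMO of partner B at -3.9 eV at B3LYP-D3(BJ)/def2-SVP. The gap from the HOMO of partner B to the LUMO of partner A at B3LYP-D3(BJ)/def2-SVP, 7.0 eV, is larger than the gap from the HOMO of partner A to the LUMO of partner B at B3LYP-D3(BJ)/def2-SVP, 2.2 eV.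

The saddle point can also be taken apart into its two partners. The 22.4 kcal/mol of electronic energy to distort partner A, the 13.5 kcal/mol of electronic energy to distort partner B and the electronic interaction energy of -26.2 kcal/mol between them add up to the barrier of 9.7 kcal/mol in electronic energy above the separated molecules at B3LYP-D3(BJ)/def2-SVP in the gas phase. The electronic distortion energy of partner B at B3LYP-D3(BJ)/def2-SVP in the gas phase, 13.5 kcal/mol, is smaller than that of partner A, 22.4 kcal/mol.

Between the two ends of the step lies a -46.9 kcal/mol reaction energy in electronic energy between the separate, relaxed molecules of the two sides at PBE0-D3(BJ)/def2-TZVP//B3LYP-D3(BJ)/def2-SVP in the gas phase. On the way to the saddle point the calculation then places a barrier that comes to 11.3 kcal/mol in electronic energy above the separated molecules at PBE0-D3(BJ)/def2-TZVP//B3LYP-D3(BJ)/def2-SVP in the gas phase. The blind forecast of 12.5 kcal/mol for the barrier in electronic energy above the separated molecules at PBE0-D3(BJ)/def2-TZVP//B3LYP-D3(BJ)/def2-SVP in the gas phase lies 1.2 kcal/mol over the calculated value and counts as a hit.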